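Bonds to make and break in `C[S@:8](=[O:7])[S:6][CH2:1]CC#N>>C[S:8][OH:7].N#CC[CH:1]=[S:6]`: H1-O7 forms, H1-C1 breaks, S6-S8 breaks. The step drawn here, read from left to right, is a syn elimination of a thiosulfinate over five centres, giving a thiocarbonyl compound and a sulfenic acid. The left side is one molecule, `C[S@:8](=[O:7])[S:6][CH2:1]CC#N`: S8 is a stereocentre as drawn, carrying a methyl group, O7 and S6. S6 links S8 to C1, a methylene carbon that holds H1 and a cyanomethyl group. The right side is two molecules. In the sulfenic acid `C[S:8][OH:7]`, S8 bears the methyl group and is bonded to O7, which carries the former H1; S8-O7 drops to a single bond, and S8 is no longer drawn as a stereocentre. In the thiocarbonyl compound `N#CC[CH:1]=[S:6]`, C1-S6 rises to a double bond, and C1 holds one hydrogen and the cyanomethyl group. H1 passes from C1 to O7, and the reacting atoms H1, O7, S8, S6 and C1 form a ring of five atoms at the transition state.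

Reaction energies are differences between the separate, relaxed molecules of the two sides; all energies are electronic energies in the gas phase; the two levels differ in how the energy is computed, not in the structures: the geometries are those of B3LYP-D3(BJ)/def2-SVP. The reaction energy of this step is 22.3 kcal/mol at M06-2X/def2-TZVP, 23.7 kcal/mol at ωB97M-V/def2-TZVP: a shift of +1.4 kcal/mol. For this class (96 counted steps), the shift has a median of +1.5 kcal/mol, eight of ten from +0.9 kcal/mol to +2.0 kcal/mol; among those counted, this step lies inside that span. On a further step of the class, add 1.5 kcal/mol to its reaction energy at M06-2X/def2-TZVP to estimate the one at ωB97M-V/def2-TZVP; 0.6 kcal/mol is the margin (how far that span reaches from its median); the margin tells how well the one level can stand in for the other in this class, not how accurate either is. On this step: 22.3 kcal/mol plus 1.5 kcal/mol gives 23.8 kcal/mol; at ωB97M-V/def2-TZVP the calculation gives 23.7 kcal/mol, a gap of 0.1 kcal/mol, inside the margin; if the 1.5 kcal/mol is left out, the gap comes to 1.4 kcal/mol.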